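A: On seeing the structures, the forecaster thought of a shift of the vinyl group from nitrogen to oxygen. The reactant is `C=[CH:9][N:3](O)[C:6](=[O:5])O` and the product is `C=CO/C(O)=N\O`.

B: Which bonds change, read from the drawings?

A: C9-O5 forms and N3-C9 breaks. N3-C6 rises to a double bond, and C6-O5 drops to a single bond. C9, N3, C6 and O5 make a ring of four atoms at the transition state.

B: What did the forecaster make of that ring?

A: The forecaster reasoned that C9 would have to bridge N3 and O5 with two partial bonds. It reasoned that such bridging by a trigonal carbon should cost a great deal of energy. The forecaster thought that the hydroxyl group on N3 would make nitrogen a fair leaving group. It thought that the hydroxyl group on C6 would steady the unit that remains. The forecaster argued that the vinyl group might spread some of the electron deficiency at C9, and that this would take something off the barrier. Its guess for the barrier was built on those thoughts.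

B: And the look of the saddle point?

A: The forecaster assumed that reactant and product would be of like stability. It inferred that the transition state should be central, and that both partial bonds would be long and alike. The forecaster expected the breaking bond to be somewhat the longer of the two, because it thought the product bond to oxygen would be the shorter kind.

B: Then the geometry. What does the calculation give for the two partial bonds?

A: The saddle point shows 1.85 Å for C9-O5 and 1.93 Å for N3-C9 at the transition state.

B: How are bond orders defined here?

A: A word on terms: by bond order is meant the Wiberg bond order in the IAO basis, by charge the IAO charge, at B3LYP-D3(BJ)/def2-SVP on the data set's geometries. The calculation gives a bond order of 0.46 for C9-O5 at the transition state and a bond order of 0.45 for N3-C9. Inside the three-atom unit it gives a bond order of 1.39 for N3-C6 and a bond order of 1.33 for C6-O5.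

B: How far has each partial bond come?

A: On the share of each: C9-O5 has made 46% of its change in bond order, and N3-C9 has made 58% of its change in bond order. On the mean: the two forming and breaking bonds have made 52% of their change in bond order on average.

B: And the charges on the three atoms of the shift?

A: The calculation gives a charge of 0.09 e on C9, a charge of -0.21 e on N3 and a charge of -0.41 e on O5.

B: Now the energies. Under which convention?

A: For what comes next, unless something else is named, an energy here is an electronic energy at B3LYP-D3/TZVP in the gas phase, and a barrier is counted from the reactant as the data set optimised it on its own. The energies are the RGD1 data set's own, at B3LYP-D3/TZVP; the set assigned the saddle point to this reaction with a trained classifier and reports no path followed from it at a DFT level; bond orders and charges are ours, at B3LYP-D3(BJ)/def2-SVP on the data set's geometries.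

B: How high is the barrier?

A: The calculation gives a 66.8 kcal/mol barrier in electronic energy at B3LYP-D3/TZVP in the gas phase (above the reactant as the data set optimised it on its own).

B: And the two sides against each other?

A: The calculation gives a reaction energy of 22.6 kcal/mol in electronic energy at B3LYP-D3/TZVP in the gas phase (between the molecules of the two sides, each as the data set optimised it on its own). For the back reaction it gives a reverse barrier of 44.2 kcal/mol in electronic energy at B3LYP-D3/TZVP in the gas phase (above the product as the data set optimised it on its own). At this level the product lies higher above the reactant than the forecaster's assumption of like stability implied.

B: Then the verdicts, one by one. The barrier?

A: On the height: the blind forecast of 45.0 kcal/mol for the barrier in electronic energy at B3LYP-D3/TZVP in the gas phase (above the reactant as the data set optimised it on its own) came out 21.8 kcal/mol too low.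

B: The forming bond?

A: On its length: the blind forecast of 1.95 Å for C9-O5 at the transition state came out 0.10 Å too long, which counts as a hit.

B: The breaking bond?

A: On its length: the forecast of 2.02 Å for N3-C9 came out 0.09 Å too long, which counts as a hit.

B: And the position of the saddle point?

A: On that item: the blind forecast that the transition state would be central holds: this is a central transition state.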